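In `[H]/[N:3]=[CH:9]/C.C=[N:8][C:7](=C)C>>C=[N:8][NH:3][CH:9](C)[C:7](=C)C`, what has to happen to C7-C9, N8-N3, C7-N8 and C9-N3, and how high is the barrier?

The bonds that change in this step: a carbon-carbon bond forms, a nitrogen-nitrogen bond forms, a carbon-nitrogen bond breaks and a carbon-nitrogen double bond becomes a single bond; the members of its class, steps that start from two molecules, drawn from a public data set and recomputed here, share this pattern. In the steps of one class the same bonds change and the same ones share an atom; the members have at most 10 non-hydrogen atoms.

Let us read the drawing slowly. One molecule is an imine: N3 carries one hydrogen and a double bond to C9, and C9 carries one hydrogen and a methyl group. The other molecule has two double bonds, one at each end of a single link between N8 and C7. N8 is double-bonded to a methylene carbon, and C7 is double-bonded to a methylene carbon and carries a methyl group. That single link, C7-N8, breaks. C7-C9 forms, N8-N3 forms, and C9-N3 drops to a single bond. At the saddle point the reacting atoms C7, N8, N3 and C9 form a ring of four atoms. The product is one open chain with both new bonds in it: N3 now bears N8, C9 and its hydrogen; C9 bears C7, N3, a hydrogen and the methyl group; C7 bears C9 in place of N8; N8 bears N3 in place of C7.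

The two barriers told here count from the separated molecules; in this class two molecules meet at the saddle point; all at B3LYP-D3(BJ)/def2-SVP in the gas phase, the geometries and harmonic frequencies too. To the electronic barrier is added the change in zero-point energy, the energy that a molecule's vibrations keep even at absolute zero. This step's barrier goes from 67.7 kcal/mol in electronic energy to 68.5 kcal/mol with zero-point energy: by +0.8 kcal/mol. Among 44 steps of this class the correction runs from 0.0 kcal/mol to +1.3 kcal/mol in four cases of five, with +0.7 kcal/mol as its median; the step told here lies inside that range. With 0.7 kcal/mol added, the electronic barrier met the barrier with zero-point energy within 0.7 kcal/mol in at least four of five counted steps; the same serves for a further step of the class. Tried on this step: 67.7 kcal/mol and 0.7 kcal/mol add up to 68.4 kcal/mol; the calculation gives 68.5 kcal/mol: 0.1 kcal/mol off, inside the margin.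

How often such an estimate holds was counted on some computed cases of the class; for further cases it may hold less often.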